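`CC(C)[N:8]=[N+:7]=[N-:9].C[C:1]#[C:6]c1ccoc1`

The ring in which the bonds change has five atoms: N8, N7 and N9 from the azide, C1 and C6 from the alkyne. The two molecules and their product are drawn as `CC(C)[N:8]=[N+:7]=[N-:9].C[C:1]#[C:6]c1ccoc1>>CC(C)[n:8]1[n:7][n:9][c:1](C)[c:6]1-c1ccoc1`. N7 stands between N8 and N9, and N8 carries the isopropyl group. C6 carries the furan ring, and C1 carries the methyl group. Two bonds form, N8-C6 and N9-C1, and the five atoms close into one ring.

The step drawn here, read from left to right, is a 1,3-dipolar cycloaddition of an azide to an alkyne.

How high is the saddle point on the way to that ring? Unless something else is named, barriers are counted from the separated molecules and given in electronic energy, in the gas phase, at ωB97M-V/def2-TZVP//B3LYP-D3(BJ)/def2-SVP. The calculation gives the step a barrier that comes to 20.1 kcal/mol in electronic energy above the separated molecules at ωB97M-V/def2-TZVP//B3LYP-D3(BJ)/def2-SVP in the gas phase.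

What becomes of this value when the kind of energy changes? Zero-point energy comes next, with a barrier that comes to 20.9 kcal/mol in electronic energy with zero-point energy above the separated molecules at ωB97M-V/def2-TZVP//B3LYP-D3(BJ)/def2-SVP in the gas phase. Enthalpy brings a barrier that comes to 20.5 kcal/mol in enthalpy above the separated molecules at ωB97M-V/def2-TZVP//B3LYP-D3(BJ)/def2-SVP in the gas phase. Free energy brings a barrier that comes to 34.3 kcal/mol in free energy (harmonic, 1 atm) above the separated molecules at ωB97M-V/def2-TZVP//B3LYP-D3(BJ)/def2-SVP in the gas phase. The same step at the level of the geometries can be read alongside: going from electronic energy to free energy (harmonic, 1 atm) at B3LYP-D3(BJ)/def2-SVP in the gas phase raises the barrier, counted from the separated molecules, by 14.2 kcal/mol.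

The vibrations can also be treated in another way. The treatment of low modes after Grimme gives each vibration an entropy between that of a harmonic oscillator and that of a free rotor, closer to the rotor the softer the vibration, and it leaves zero-point energy and enthalpy harmonic. This treatment gives the step a barrier that comes to 34.8 kcal/mol in free energy (low modes after Grimme, 1 atm) above the separated molecules at ωB97M-V/def2-TZVP//B3LYP-D3(BJ)/def2-SVP in the gas phase.

The standard state remains to be changed. The harmonic treatment then gives a barrier that comes to 32.4 kcal/mol in free energy (harmonic, 1 M) above the separated molecules at ωB97M-V/def2-TZVP//B3LYP-D3(BJ)/def2-SVP in the gas phase, and the treatment of low modes gives a barrier that comes to 32.9 kcal/mol in free energy (low modes after Grimme, 1 M) above the separated molecules at ωB97M-V/def2-TZVP//B3LYP-D3(BJ)/def2-SVP in the gas phase.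

What happens when the structures stay fixed and the level of theory changes? On the geometries optimised at B3LYP-D3(BJ)/def2-SVP, the saddle point's and those of the minima on both sides, the barrier in electronic energy above the separated molecules in the gas phase comes to 14.7 kcal/mol at B3LYP-D3(BJ)/def2-SVP, 21.9 kcal/mol at B3LYP/6-31G(d), 20.1 kcal/mol at M06-2X/6-311+G(d,p), 14.7 kcal/mol at PBE0-D3(BJ)/def2-SVP and 20.1 kcal/mol at ωB97M-V/def2-TZVP. Three of these levels can be held in turn against the level of the geometries. Set against B3LYP-D3(BJ)/def2-SVP, B3LYP/6-31G(d)//B3LYP-D3(BJ)/def2-SVP raises the barrier, counted from the separated molecules, by 7.2 kcal/mol; both barriers are in electronic energy in the gas phase. Set against B3LYP-D3(BJ)/def2-SVP, M06-2X/6-311+G(d,p)//B3LYP-D3(BJ)/def2-SVP raises the barrier, counted from the separated molecules, by 5.4 kcal/mol; both barriers are in electronic energy in the gas phase. Set against B3LYP-D3(BJ)/def2-SVP, PBE0-D3(BJ)/def2-SVP//B3LYP-D3(BJ)/def2-SVP moves the barrier, counted from the separated molecules, by 0.0 kcal/mol: the two values count as about the same; both barriers are in electronic energy in the gas phase.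

What does a continuum around the molecules do to the barrier? Two solvents, each with two models, settle this question. At B3LYP-D3(BJ)/def2-SVP, in electronic energy, a conductor-like polarizable continuum model of toluene in place of the gas phase raises the barrier, counted from the separated molecules, by 1.4 kcal/mol. At B3LYP-D3(BJ)/def2-SVP, in electronic energy, the SMD (solvation model based on density) continuum model of toluene in place of the gas phase moves the barrier, counted from the separated molecules, by 0.9 kcal/mol: the two values count as about the same. At B3LYP-D3(BJ)/def2-SVP, in electronic energy, a conductor-like polarizable continuum model of acetonitrile in place of the gas phase raises the barrier, counted from the separated molecules, by 2.5 kcal/mol. At B3LYP-D3(BJ)/def2-SVP, in electronic energy, the SMD (solvation model based on density) continuum model of acetonitrile in place of the gas phase raises the barrier, counted from the separated molecules, by 2.0 kcal/mol.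

Where does the step lead? It ends in `C[c:1]1[n:9][n:7][n:8](C(C)C)[c:6]1-c1ccoc1`, with N8-C6 and N9-C1 as ring bonds. The step has a reaction energy of -68.0 kcal/mol in electronic energy between the minima at the two ends of the path at ωB97M-V/def2-TZVP//B3LYP-D3(BJ)/def2-SVP in the gas phase. The path shows a reaction energy of -64.7 kcal/mol in electronic energy between the minima at the two ends of the path at B3LYP-D3(BJ)/def2-SVP in the gas phase.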